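`C/[N:1]=[CH:8]/[CH:4]=[CH:5]\[O:6][SiH:2](C)C`

O6 carries a silyl group: Si2 with one hydrogen and two methyl groups on it. N1, the imine nitrogen, carries a methyl group and is double-bonded to C8. A chain of three carbons, C8, C4 and C5, each with one hydrogen, links N1 to O6, and C4-C5 is the second double bond of this open-chain reactant. The step as drawn: `C/[N:1]=[CH:8]/[CH:4]=[CH:5]\[O:6][SiH:2](C)C>>C[N:1](/[CH:8]=[CH:4]\[CH:5]=[O:6])[SiH:2](C)C`. As drawn, from left to right, this step is a 1,5-shift of a silyl group from oxygen to nitrogen. N1-Si2 forms, and O6-Si2 breaks. N1-C8 drops to a single bond, C4-C5 drops to a single bond, C8-C4 rises to a double bond, and C5-O6 rises to a double bond. New in the product: an aldehyde end at C5, and N1 bearing the silyl group. Both barriers are electronic energies in the gas phase, counted from the reactant at its lowest located minimum, on geometries from B3LYP-D3(BJ)/def2-SVP. At M06-2X/def2-TZVP this step's barrier is 4.4 kcal/mol, at ωB97M-V/def2-TZVP 3.6 kcal/mol: a move by -0.8 kcal/mol. Eight of ten of the 64 steps of its class computed alike show a move between -1.8 kcal/mol and -0.7 kcal/mol, with a median of -1.2 kcal/mol: this step lies inside that span. The barrier at ωB97M-V/def2-TZVP of a next step computed alike is estimated by its barrier at M06-2X/def2-TZVP with the class's median added, give or take 0.6 kcal/mol: of the steps counted, eight of ten or more bear that out. With nothing added this step's barriers at M06-2X/def2-TZVP and at ωB97M-V/def2-TZVP lie 0.8 kcal/mol apart; the sum with the median, 3.2 kcal/mol, is 0.4 kcal/mol off, within the allowance. This step is one of the 64 steps counted.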